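What happens when this alcohol meets this ketone, and how high is the climb?

Good question, and the place to begin is the drawing, `Fc1cccc([CH2:1][OH:4])c1.C[C:3](CF)=[O:2]>>Fc1cccc([CH:1]=[O:4])c1.C[C@H:3](CF)[OH:2]`. C1 carries a benzene ring that holds a fluorine meta to C1, the hydroxyl oxygen O4 and the hydrogen H1. O4 carries H4. C3 sits between a methyl group and a fluoromethyl group, and it is double-bonded to O2. Reading the two sides against each other, H1 moves from C1 to C3 and H4 moves from O4 to O2. So H1-C3 and H4-O2 form, and H1-C1 and O4-H4 break. C1-O4 rises to a double bond, giving the aldehyde, and C3-O2 drops to a single bond, giving the alcohol, in which C3 bears four different groups. As drawn, from left to right, this step is an uncatalysed transfer of two hydrogens from an alcohol to a carbonyl group.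

Before any number, here is what a forecaster would expect from these structures alone. The forecaster reasoned that no ionic species could survive here, so the path should run in one stage through a single saddle. The forecaster judged the swap of one alcohol and one ketone for one aldehyde and one alcohol to be roughly balanced, so the transition state should sit near the middle of the path. The forecaster pictured H4 already pointing at O2 in the complex, so H4-O2 should begin to form before O4-H4 had lengthened much. The forecaster judged the barrier from the lack of any metal or acid to polarise the carbonyl.

To keep the numbers straight, what follows is electronic energy at B3LYP-D3(BJ)/def2-SVP in the gas phase, with each barrier counted from the complex of the two partners, wherever nothing else is named. By bond order is meant the Wiberg bond order in the IAO basis, by charge the IAO charge. Each of H1 and H4 has an old partner and a new one: C1 and C3 for H1, O4 and O2 for H4. For these two hydrogens, the point at 5% of the stretch of the path in which the bonds change has an electronic energy at B3LYP-D3(BJ)/def2-SVP in the gas phase of 11.3 kcal/mol above the complex of the two partners, with 1.92 Å for H1-C3 (bond order 0.05), 1.61 Å for H4-O2 (0.11), 1.11 Å for H1-C1 (0.88), 0.98 Å for O4-H4 (0.76).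

Where does the transition state lie? The transition state comes at 42% of the stretch of the path in which the bonds change. The blind forecast that the transition state would be central holds: early or late is judged here by the bond orders: on average the four forming and breaking bonds have come 48% of their way at the transition state (early under 40%, late over 60%), which makes it central; the place on the way, in per cent of the stretch, is a second measure.

How high is that transition state? The calculation finds a barrier of 36.0 kcal/mol in electronic energy above the complex of the two partners at ωB97M-V/def2-TZVP//B3LYP-D3(BJ)/def2-SVP in the gas phase. The path itself carries a barrier of 29.6 kcal/mol in electronic energy above the complex of the two partners at B3LYP-D3(BJ)/def2-SVP in the gas phase. The blind forecast of 38.0 kcal/mol for the barrier in electronic energy above the complex of the two partners at B3LYP-D3(BJ)/def2-SVP in the gas phase proved 8.4 kcal/mol too high.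

Now the four bonds H1-C3, H4-O2, H1-C1 and O4-H4 can be taken up. Do they change in one sweep or one after the other? The blind forecast that the path would run in one stage holds: along the path the bonds change in one stage. Along the path H1-C1 and O4-H4 change together. The blind forecast that H4-O2 would change before O4-H4 along the path stays open: the calculation does not settle it.

As for H1-C3 and H4-O2, the point at 95% of the stretch of the path in which the bonds change has an electronic energy at B3LYP-D3(BJ)/def2-SVP in the gas phase of 9.8 kcal/mol above the complex of the two partners, with 1.10 Å for H1-C3 (bond order 0.87), 0.98 Å for H4-O2 (0.79), 1.86 Å for H1-C1 (0.06), 1.76 Å for O4-H4 (0.08). The path goes on beyond the point at 95% of that stretch: the energy there is still 8.9 kcal/mol above the minimum at the product end of the path. The calculation gives a reaction energy of 0.9 kcal/mol in electronic energy between the minima at the two ends of the path at B3LYP-D3(BJ)/def2-SVP in the gas phase.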